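Student: How high is the barrier of this step, and what does each level of theory give for it?

Tutor: Start with the drawing: `COC(=O)[CH:4]=[N+:1]=[N-:5].COC(=O)C[C:6](C)=[CH2:3]>>COC(=O)C[C@@:6]1(C)[N:5]=[N:1][C@H:4](C(=O)OC)[CH2:3]1`. C4 carries a hydrogen and an ester group, and it is bonded to N1, which is bonded in turn to the terminal N5. In the alkene, C3 is a methylene end, while C6 bears a methyl group and a methylene group that leads on to a second ester group. Two bonds form, C4-C3 and N5-C6. C3-C6 drops to a single bond, and so does C4-N1. At the saddle point the reacting atoms form a ring of five atoms.

The step drawn here, read from left to right, is a 1,3-dipolar cycloaddition of a diazo compound to an alkene.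

The saddle point and the minima on both sides were optimised at B3LYP-D3(BJ)/def2-SVP, and every other level here is a single point on those structures. So two questions stay open. How high is the barrier at the level of the geometry, and what reaction energy goes with it? What does each other level give?

For the numbers, unless the sentence names something else, read every energy as electronic energy at B3LYP-D3(BJ)/def2-SVP in the gas phase and every barrier as measured from the separated molecules. The calculation gives a barrier that comes to 13.1 kcal/mol in electronic energy above the separated molecules at B3LYP-D3(BJ)/def2-SVP in the gas phase. Its partner is a reaction energy of -30.2 kcal/mol in electronic energy between the separate, relaxed molecules of the two sides at B3LYP-D3(BJ)/def2-SVP in the gas phase.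

What do the other levels on the same basis set give? One of them has a barrier that comes to 22.1 kcal/mol in electronic energy above the separated molecules at B3LYP/def2-SVP//B3LYP-D3(BJ)/def2-SVP in the gas phase. Beside it stands a reaction energy of -22.2 kcal/mol in electronic energy between the separate, relaxed molecules of the two sides at B3LYP/def2-SVP//B3LYP-D3(BJ)/def2-SVP in the gas phase. And the dispersion term? At B3LYP-D3(BJ)/def2-SVP, in electronic energy, the D3(BJ) dispersion term lowers the barrier, counted from the separated molecules, by 9.0 kcal/mol.

The next level brings a barrier that comes to 12.4 kcal/mol in electronic energy above the separated molecules at PBE0-D3(BJ)/def2-SVP//B3LYP-D3(BJ)/def2-SVP in the gas phase. For the reaction it has a reaction energy of -38.0 kcal/mol in electronic energy between the separate, relaxed molecules of the two sides at PBE0-D3(BJ)/def2-SVP//B3LYP-D3(BJ)/def2-SVP in the gas phase. Set against B3LYP-D3(BJ)/def2-SVP, PBE0-D3(BJ)/def2-SVP//B3LYP-D3(BJ)/def2-SVP moves the barrier, counted from the separated molecules, by 0.7 kcal/mol: the two values count as about the same; both barriers are in electronic energy in the gas phase.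

Now for the levels with other basis sets. One of these yields a barrier that comes to 16.1 kcal/mol in electronic energy above the separated molecules at M06-2X/6-311+G(d,p)//B3LYP-D3(BJ)/def2-SVP in the gas phase. The reaction then stands at a reaction energy of -35.5 kcal/mol in electronic energy between the separate, relaxed molecules of the two sides at M06-2X/6-311+G(d,p)//B3LYP-D3(BJ)/def2-SVP in the gas phase. Set against B3LYP-D3(BJ)/def2-SVP, M06-2X/6-311+G(d,p)//B3LYP-D3(BJ)/def2-SVP raises the barrier, counted from the separated molecules, by 3.0 kcal/mol; both barriers are in electronic energy in the gas phase.

The final two levels use one functional with two basis sets. The calculation arrives at a barrier that comes to 18.1 kcal/mol in electronic energy above the separated molecules at ωB97X-D/6-311+G(d,p)//B3LYP-D3(BJ)/def2-SVP in the gas phase. With it goes a reaction energy of -35.4 kcal/mol in electronic energy between the separate, relaxed molecules of the two sides at ωB97X-D/6-311+G(d,p)//B3LYP-D3(BJ)/def2-SVP in the gas phase. Set against B3LYP-D3(BJ)/def2-SVP, ωB97X-D/6-311+G(d,p)//B3LYP-D3(BJ)/def2-SVP raises the barrier, counted from the separated molecules, by 5.0 kcal/mol; both barriers are in electronic energy in the gas phase.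

The other basis set gives a barrier that comes to 20.7 kcal/mol in electronic energy above the separated molecules at ωB97X-D/def2-TZVP//B3LYP-D3(BJ)/def2-SVP in the gas phase. Its companion is a reaction energy of -32.1 kcal/mol in electronic energy between the separate, relaxed molecules of the two sides at ωB97X-D/def2-TZVP//B3LYP-D3(BJ)/def2-SVP in the gas phase. Set against B3LYP-D3(BJ)/def2-SVP, ωB97X-D/def2-TZVP//B3LYP-D3(BJ)/def2-SVP raises the barrier, counted from the separated molecules, by 7.6 kcal/mol; both barriers are in electronic energy in the gas phase.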